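Look at the step as drawn, `CC(C)(C)[C@@H:6]1[CH2:10][C@H:5]2[CH:9]=[CH:7][C@@H:4]1[CH:1]=[CH:8]2>>CC(C)(C)[CH:6]=[CH2:10].[cH:5]1[cH:9][cH:7][cH:4][cH:1][cH:8]1`: two bonds have to break, C5-C10 and C4-C6, and C6-C10 rises to a double bond. No bond forms between atoms that were apart: C6 and C10 are neighbours already. C6 carries the tert-butyl group and C10 is a methylene end, and this pair leaves as one alkene. C4 and C5 are the two bridgehead carbons, and each of them loses one link to the departing pair. The other two bridges, C9 with C7 and C1 with C8, are the double bonds of the drawing. The carbons left behind, C1, C4, C5, C7, C8 and C9, make up the benzene on the right.

The step drawn here, read from left to right, is a retro-Diels-Alder loss of an alkene from a bicyclooctadiene to an arene.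

That much you can read from the drawing. The height of the climb you cannot. So how high is the barrier? And when a colleague quotes you that barrier, which number is it, given that one saddle point carries several? Does the kind of energy move it? Does the level of theory? Does a solvent? And where does the step end?

Let us fix the ground we stand on: what follows is electronic energy at ωB97M-V/def2-TZVP on geometries from B3LYP-D3(BJ)/def2-SVP in the gas phase wherever nothing else is named, with each barrier counted from the reactant at its lowest located minimum. The loss of the alkene comes with a barrier of 36.2 kcal/mol in electronic energy above the reactant at its lowest located minimum at ωB97M-V/def2-TZVP//B3LYP-D3(BJ)/def2-SVP in the gas phase.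

Now walk through the kinds of energy, one at a time. What does zero-point energy do? With it the step shows a barrier of 33.7 kcal/mol in electronic energy with zero-point energy above the reactant at its lowest located minimum at ωB97M-V/def2-TZVP//B3LYP-D3(BJ)/def2-SVP in the gas phase.

And enthalpy? Here the step shows a barrier of 34.0 kcal/mol in enthalpy above the reactant at its lowest located minimum at ωB97M-V/def2-TZVP//B3LYP-D3(BJ)/def2-SVP in the gas phase.

Next comes the quantity that enters a rate constant: the difference between saddle point and starting minimum once all the thermal terms at a given temperature are counted. For this step you get a barrier of 33.2 kcal/mol in free energy (harmonic, 1 atm) above the reactant at its lowest located minimum at ωB97M-V/def2-TZVP//B3LYP-D3(BJ)/def2-SVP in the gas phase.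

What about the treatment of the low modes? The calculation arrives at a barrier of 33.3 kcal/mol in free energy (low modes after Grimme, 1 atm) above the reactant at its lowest located minimum at ωB97M-V/def2-TZVP//B3LYP-D3(BJ)/def2-SVP in the gas phase.

And the standard state? Here you read a barrier of 33.2 kcal/mol in free energy (harmonic, 1 M) above the reactant at its lowest located minimum at ωB97M-V/def2-TZVP//B3LYP-D3(BJ)/def2-SVP in the gas phase.

Now hold the structures fixed and change only the method behind the energy. Keeping the structures of the saddle point and of the minima on both sides as B3LYP-D3(BJ)/def2-SVP gave them, the barrier in electronic energy above the reactant at its lowest located minimum in the gas phase is 29.0 kcal/mol at B3LYP-D3(BJ)/def2-SVP, 29.4 kcal/mol at B3LYP/6-31G(d), 33.2 kcal/mol at PBE0-D3(BJ)/def2-TZVP and 36.2 kcal/mol at ωB97M-V/def2-TZVP.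

Last, the continuum solvents. Going from the gas phase to a conductor-like polarizable continuum model of acetonitrile at B3LYP-D3(BJ)/def2-SVP, in electronic energy, moves the barrier, counted from the reactant at its lowest located minimum, by 0.3 kcal/mol, which counts as about the same. Going from the gas phase to a conductor-like polarizable continuum model of toluene at B3LYP-D3(BJ)/def2-SVP, in electronic energy, moves the barrier, counted from the reactant at its lowest located minimum, by 0.2 kcal/mol, which counts as about the same.

Where, then, does the step lead? The step has a reaction energy in electronic energy between the minima at the two ends of the path at B3LYP-D3(BJ)/def2-SVP in the gas phase that comes to -12.7 kcal/mol. It also has a reaction energy in electronic energy between the minima at the two ends of the path at ωB97M-V/def2-TZVP//B3LYP-D3(BJ)/def2-SVP in the gas phase that comes to -7.4 kcal/mol.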